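Take the reaction as drawn, `O=[C:3]=[CH:8]/[CH:4]=[C:1](/F)[CH:9]=[CH2:6]>>O=[C:3]1[CH2:6][CH:9]=[C:1](F)[CH:4]=[CH:8]1`. C3 is the central carbon of the ketene group, double-bonded to oxygen and to C8, and it carries no hydrogen. At the other end of the chain stands C6, a methylene end double-bonded to C9. The fluorine stands on C1, in the middle of the chain, between C4 and C9.

The step drawn here, read from left to right, is a six-electron ring closure of a dienylketene to a cyclohexa-2,4-dienone.

What has to change in the bonds? C3-C6 is the one new bond. The drawn product holds a six-membered ring. C3-C8, C4-C1 and C9-C6 each drop to a single bond, while C8-C4 and C1-C9 each rise to a double bond. The atom that bears the fluorine therefore has both of its chain bonds involved. All of this leaves open how the bonds share the work, and how much energy the closure costs.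

How close have the two chain ends come at the top of the path? The optimised structure places them at a C3-C6 distance of 2.23 Å at the transition state, set beside a C3-C6 distance of 1.53 Å at the product end of the path.

How far has each bond gone? Bond orders are Wiberg bond orders in the IAO basis and charges are IAO charges, at B3LYP-D3(BJ)/def2-SVP. C3-C6 has made 28% of its change in bond order at the transition state, and the new bond appears as C3-C6 with a bond order of 0.28. The three bonds headed for single order show C3-C8 with a bond order of 1.45, C4-C1 with a bond order of 1.50 and C9-C6 with a bond order of 1.59. The two headed for double order show C8-C4 with a bond order of 1.29 and C1-C9 with a bond order of 1.25.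

Where does this point lie between reactant and product? This is an early transition state, and the path has a single stage.

What happens to the charge on the two atoms being joined? The ketene end has a charge of 0.44 e on C3 at the reactant end of the path and a charge of 0.39 e on C3 at the transition state. The methylene end has a charge of -0.28 e on C6 at the reactant end of the path and a charge of -0.32 e on C6 at the transition state.

How high is the climb, and where does the step end? Unless something else is named, an energy here is an electronic energy at PBE0-D3(BJ)/def2-TZVP on geometries from B3LYP-D3(BJ)/def2-SVP in the gas phase, and a barrier is counted from the minimum at the reactant end of the path. The ring closure faces an 8.2 kcal/mol barrier in electronic energy above the minimum at the reactant end of the path at PBE0-D3(BJ)/def2-TZVP//B3LYP-D3(BJ)/def2-SVP in the gas phase. The step ends with a -31.7 kcal/mol reaction energy in electronic energy between the minima at the two ends of the path at PBE0-D3(BJ)/def2-TZVP//B3LYP-D3(BJ)/def2-SVP in the gas phase.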